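What a forecaster could see here was a drawing: two structures, the bonds that change, the level and the medium. What it could not see was any computed number, neither an energy nor a distance. The reaction as drawn is `CC[N+:5](=[CH2:9])[O-:1].CN(C)C(=O)C[C:7]#[CH:4]>>CC[N:5]1[CH2:9][CH:4]=[C:7](CC(=O)N(C)C)[O:1]1`. As drawn, from left to right, this step is a 1,3-dipolar cycloaddition of a nitrone to an alkyne. Partner A is `[CH2:9]=[N+:5]([O-:1])CC`, which bears O1, N5 and C9, and partner B is `[CH:4]#[C:7]CC(=O)N(C)C`, which bears C4 and C7.

On the drawing, N5 carries the formal plus charge and O1 the formal minus charge. N5 also bears an ethyl group and is double-bonded to C9, which has only hydrogens on it. On the other partner, C4 is the terminal carbon of the triple bond, with one hydrogen. C7 bears a methylene, and that methylene leads to the dimethylamide group. Two bonds form, C9-C4 and O1-C7, while C9-N5 drops to a single bond and C4-C7 drops to a double bond. The product therefore holds a ring of five atoms, with one carbon-carbon double bond in it.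

The forecaster mistook C9 for the stronger nucleophilic end of partner A, which in a nitrone is the oxygen. It reasoned that the unsubstituted C9 and the terminal C4 should meet easily. It expected C9-C4 to be the shorter of the two forming bonds at the transition state, with O1-C7 somewhat longer. The forecaster pictured both forming bonds well above their final lengths and the alkyne only partly bent, and it concluded that the transition state would be central. For the energy, the forecaster argued that an alkyne should be a less reactive partner than the matching alkene. It assumed a weakly bound complex of the two partners as the starting point, and it made its estimate of the barrier from there.

The calculation locates a saddle point for this step, with a single imaginary frequency of 420i cm-1. Along the path the bonds change in one stage. The first distance to look at is the new carbon-carbon bond. The optimised structure has C9-C4 measuring 2.13 Å at the transition state. The forecast of 2.18 Å for C9-C4 was 0.05 Å too long, which counts as a hit. On the oxygen side, the same structure has O1-C7 measuring 2.21 Å. The forecast of 2.35 Å for O1-C7 was 0.14 Å too long, which counts as a hit. For scale, the product ring has C9-C4 measuring 1.51 Å at the product end of the path and O1-C7 measuring 1.37 Å. Back at the saddle point, of the stretching of the two forming bonds in the imaginary mode, C9-C4 makes up 67%.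

Distances are one yardstick, and bonding is another. Bond orders are Wiberg bond orders in the IAO basis and charges are IAO charges, at B3LYP-D3(BJ)/def2-SVP. The forming bonds stand at a C9-C4 bond order of 0.38 at the transition state and an O1-C7 bond order of 0.27. The bonds already present in the partners show a C9-N5 bond order of 1.39, a C4-C7 bond order of 2.49 and an N5-O1 bond order of 1.22. C9-C4 has covered 37% of the way to its product bond order, and O1-C7 has covered 26% of the way to its product bond order. The two forming bonds have made 31% of their change in bond order on average. The blind forecast that the transition state would be central does not hold: the saddle point is early.

Now the energies. What follows is electronic energy at ωB97M-V/def2-TZVP on geometries from B3LYP-D3(BJ)/def2-SVP in the gas phase, with each barrier counted from the complex of the two partners, wherever nothing else is named. The energy of the whole step comes out as a -44.2 kcal/mol reaction energy at ωB97M-V/def2-TZVP//B3LYP-D3(BJ)/def2-SVP in the gas phase, in electronic energy, between the minima at the two ends of the path. A chemist also asks about the medium. The barrier, counted from the separated molecules, rises by 2.6 kcal/mol on the way from the gas phase into the SMD (solvation model based on density) continuum model of toluene, at B3LYP-D3(BJ)/def2-SVP, in electronic energy. The barrier, counted from the separated molecules, rises by 4.0 kcal/mol on the way from the gas phase into the SMD (solvation model based on density) continuum model of acetonitrile, at B3LYP-D3(BJ)/def2-SVP, in electronic energy. Last comes the barrier of the step itself. Level after level on the same structures (the saddle point and the minima on both sides, from B3LYP-D3(BJ)/def2-SVP), the barrier in electronic energy above the complex of the two partners in the gas phase reads 15.5 kcal/mol at B3LYP-D3(BJ)/def2-SVP, 13.7 kcal/mol at PBE0-D3(BJ)/def2-SVP, 19.8 kcal/mol at ωB97X-D/6-311+G(d,p), 17.5 kcal/mol at ωB97X-D/def2-SVP and 19.3 kcal/mol at ωB97M-V/def2-TZVP. The blind forecast of 14.0 kcal/mol for the barrier in electronic energy above the complex of the two partners at ωB97M-V/def2-TZVP//B3LYP-D3(BJ)/def2-SVP in the gas phase was 5.3 kcal/mol too low.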